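`N#C[C:2]1=[C:1]([N+](=O)[O-])[C@@H:5]2O[C@H:3]1[CH:8]=[CH:6]2`

I start with the drawing. C1 carries the nitro group. C2 carries the cyano group. C1 and C2 share a double bond. C5 is bonded to C1, C3 is bonded to C2, and the ring oxygen bridges C5 and C3. The remaining bridge is C6 and C8, joined by a double bond.

Now the step itself: `N#C[C:2]1=[C:1]([N+](=O)[O-])[C@@H:5]2O[C@H:3]1[CH:8]=[CH:6]2>>N#C[C:2]#[C:1][N+](=O)[O-].o1[cH:5][cH:6][cH:8][cH:3]1`. I read it off: C5-C1 breaks and C3-C2 breaks. That sets free `N#CC#C[N+](=O)[O-]` and leaves `c1ccoc1`. The step drawn here, read from left to right, is a retro-Diels-Alder loss of an alkyne from a 7-oxanorbornadiene to a furan.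

How high should the climb be, from the structures alone? The forecaster reasoned that the bridged skeleton would be fragile because the regenerated diene would be aromatic. The forecaster thought that the cyano and nitro groups would stabilise the partly formed alkyne at the transition state and keep the barrier down. The forecaster expected the step to stay uphill in electronic energy because a doubly electron-poor alkyne would be an unstable product and two sigma bonds would be given up.

Now I need numbers. Every energy from here on rests on one convention: unless something else is named, an energy here is an electronic energy at ωB97M-V/def2-TZVP on geometries from B3LYP-D3(BJ)/def2-SVP in the gas phase and a barrier is counted from the reactant at its lowest located minimum. For the bare climb, the calculation gives a barrier that comes to 42.5 kcal/mol in electronic energy above the reactant at its lowest located minimum at ωB97M-V/def2-TZVP//B3LYP-D3(BJ)/def2-SVP in the gas phase. Concerning the barrier, the blind forecast of 31.0 kcal/mol for the barrier in electronic energy above the reactant at its lowest located minimum at ωB97M-V/def2-TZVP//B3LYP-D3(BJ)/def2-SVP in the gas phase lies 11.5 kcal/mol under the calculated value.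

I walk through the kinds of energy, one at a time. Beside the bare figure I set a barrier that comes to 40.3 kcal/mol in electronic energy with zero-point energy above the reactant at its lowest located minimum at ωB97M-V/def2-TZVP//B3LYP-D3(BJ)/def2-SVP in the gas phase. I move on to a barrier that comes to 40.9 kcal/mol in enthalpy above the reactant at its lowest located minimum at ωB97M-V/def2-TZVP//B3LYP-D3(BJ)/def2-SVP in the gas phase.

The free energy of activation is the gap in free energy between the transition state and the reactant, the quantity that enters a rate expression. I write down a barrier that comes to 39.2 kcal/mol in free energy (harmonic, 1 atm) above the reactant at its lowest located minimum at ωB97M-V/def2-TZVP//B3LYP-D3(BJ)/def2-SVP in the gas phase. Beside it stands a barrier that comes to 39.2 kcal/mol in free energy (harmonic, 1 M) above the reactant at its lowest located minimum at ωB97M-V/def2-TZVP//B3LYP-D3(BJ)/def2-SVP in the gas phase. Then I take a barrier that comes to 39.5 kcal/mol in free energy (low modes after Grimme, 1 atm) above the reactant at its lowest located minimum at ωB97M-V/def2-TZVP//B3LYP-D3(BJ)/def2-SVP in the gas phase. I close this walk with a barrier that comes to 39.5 kcal/mol in free energy (low modes after Grimme, 1 M) above the reactant at its lowest located minimum at ωB97M-V/def2-TZVP//B3LYP-D3(BJ)/def2-SVP in the gas phase.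

Now the zero of the count. The path has a minimum of its own at its reactant end. Counting from there, I note a barrier that comes to 42.5 kcal/mol in electronic energy above the minimum at the reactant end of the path at ωB97M-V/def2-TZVP//B3LYP-D3(BJ)/def2-SVP in the gas phase.

Where does the step lead? The path ends on a reaction energy that comes to 28.7 kcal/mol in electronic energy between the minima at the two ends of the path at ωB97M-V/def2-TZVP//B3LYP-D3(BJ)/def2-SVP in the gas phase. I also have a reaction energy that comes to 21.4 kcal/mol in electronic energy between the minima at the two ends of the path at B3LYP-D3(BJ)/def2-SVP in the gas phase. I then take a reaction energy that comes to 34.6 kcal/mol in electronic energy between the separate, relaxed molecules of the two sides at ωB97M-V/def2-TZVP//B3LYP-D3(BJ)/def2-SVP in the gas phase. The blind forecast of 14.0 kcal/mol for the reaction energy in electronic energy between the separate, relaxed molecules of the two sides at ωB97M-V/def2-TZVP//B3LYP-D3(BJ)/def2-SVP in the gas phase lies 20.6 kcal/mol under the calculated value.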